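`C[S:8]C.CCC[C@@H:7](C)[Br:1]`

As drawn, C7 carries four substituents: the bromine atom Br1, a methyl group, a propyl chain and a hydrogen. S8 sits between two methyl groups. Neither partner holds a ring or a double bond, and both are neutral on the left. The reaction as drawn is `C[S:8]C.CCC[C@@H:7](C)[Br:1]>>CCC[C@H:7](C)[S+:8](C)C.[Br-:1]`.

The step drawn here, read from left to right, is a bimolecular alkylation of a sulfide by an alkyl halide to a sulfonium salt.

On the right, S8 bears three carbon groups and a positive charge, and Br1 stands alone as an anion. S8-C7 forms and C7-Br1 breaks.

How high should the barrier be, and how should the two bond changes be arranged? The forecaster reasoned that C7 was a secondary carbon. It reasoned that the methyl group and the propyl chain would raise the barrier slightly above that of a primary centre. It expected bromide to be a good leaving group and sulfur to be a good but not outstanding attacker. The forecaster inferred a value for the barrier from these points.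

The forecaster judged that the long and weak C7-Br1 would be stretched considerably by the time S8 came near. It expected C7-Br1 to lead S8-C7. It reasoned that a neutral sulfur and a charge-separating product should shift the transition state to the late side. The forecaster expected a single transition state and one continuous stage.

Now to the calculation. Barriers are counted from the complex of the two partners; unless something else is named they are given in electronic energy, in a conductor-like polarizable continuum model of acetonitrile, at B3LYP-D3(BJ)/ma-def2-SVP (with p functions on hydrogen); the geometries were optimised in that medium too. By bond order is meant the Wiberg bond order in the IAO basis.

The atoms to look at on the climb are S8, C7 and Br1. At 25% of the stretch of the path in which the bonds change the electronic energy at B3LYP-D3(BJ)/ma-def2-SVP (with p functions on hydrogen) in a conductor-like polarizable continuum model of acetonitrile is 11.9 kcal/mol above the complex of the two partners, with S8-C7 at 2.99 Å (bond order 0.08), C7-Br1 at 2.46 Å (0.62).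

Where does the transition state lie? The transition state lies at 47% of the stretch of the path in which the bonds change. On its character, the blind forecast that the transition state would be late does not hold: judged by how far the bond changes have come at the transition state, 46% on average (under 40% early, over 60% late), the transition state is central; the per cent of the stretch says where it lies on the way, which is another measure.

How high is the transition state? The calculation gives a 21.3 kcal/mol barrier in electronic energy above the complex of the two partners at ωB97M-V/def2-TZVP//B3LYP-D3(BJ)/ma-def2-SVP (with p functions on hydrogen) in a conductor-like polarizable continuum model of acetonitrile. Right beside it comes a 14.9 kcal/mol barrier in electronic energy above the complex of the two partners at B3LYP-D3(BJ)/ma-def2-SVP (with p functions on hydrogen) in a conductor-like polarizable continuum model of acetonitrile. The blind forecast of 22.0 kcal/mol for the barrier in electronic energy above the complex of the two partners at B3LYP-D3(BJ)/ma-def2-SVP (with p functions on hydrogen) in a conductor-like polarizable continuum model of acetonitrile lies 7.1 kcal/mol over the calculated value.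

Turning to the sequence, the blind forecast that C7-Br1 would change before S8-C7 along the path has the numbers leaning for it: the bond orders on both sides of the transition state put C7-Br1 ahead, though the lead is not wide enough on every measure for a firm call.

For the shape of the path as a whole, the forecast that the path would run in one stage holds: the path runs in one stage.

On the other side of the transition state, S8 and Br1 are the atoms to watch, and at 76% of the stretch of the path in which the bonds change the electronic energy at B3LYP-D3(BJ)/ma-def2-SVP (with p functions on hydrogen) in a conductor-like polarizable continuum model of acetonitrile is 9.5 kcal/mol above the complex of the two partners, with S8-C7 at 2.35 Å (bond order 0.62), C7-Br1 at 3.02 Å (0.08).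

The point at 76% of that stretch is not the path's end: its energy stands 17.9 kcal/mol above the minimum at the product end of the path. The step has a reaction energy of -8.4 kcal/mol in electronic energy between the minima at the two ends of the path at B3LYP-D3(BJ)/ma-def2-SVP (with p functions on hydrogen) in a conductor-like polarizable continuum model of acetonitrile.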